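`[CH2:4]=[N+:2]=[N-:7].COC(=O)[C:1](SC)=[CH2:6]`

Student: How close can someone come to the barrier and the transition-state geometry of this cycloaddition from the drawn structures alone?

Let me take you through one such attempt and then through the calculation. The forecaster thought at once of a three-atom unit adding across a terminal alkene. It reasoned that the two new bonds would be made in one event but unequally. The forecaster argued that the ester group would pull electron density out of the alkene and that C6 should therefore be the electron-poor end. It reasoned that the carbon end of the diazo partner, C4, would be the nucleophilic one and would seek out C6. The bond from C4 to C6 was therefore expected to carry the developing bonding. The forecaster thought that the other contact should trail, since C1 bears two substituents and the terminal nitrogen was thought to be the weaker nucleophilic end. On the energy, the forecaster assumed that the ester would stabilise charge developing at C1, while the methylthio group was expected to offset some of that help and to add a cost at C1. It concluded that the barrier should be that of a plain acrylate case with a small extra charge on top. Both new contacts were expected to stay long at the saddle point, and the forecaster inferred an early transition state from that.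

Now the structures themselves, to fix the names: partner A is `[CH2:4]=[N+:2]=[N-:7]`, which bears N2, C4 and N7, and partner B is `[CH2:6]=[C:1](SC)C(=O)OC`, which bears C1 and C6. Reading the drawing, C4-C6 forms and N7-C1 forms, and the product is a ring of five atoms in which the two nitrogen atoms sit side by side. C1 keeps its ester group and its methylthio group, and C6 and C4 end up as neighbouring methylene groups. The whole change is `[CH2:4]=[N+:2]=[N-:7].COC(=O)[C:1](SC)=[CH2:6]>>COC(=O)[C@:1]1(SC)[N:7]=[N:2][CH2:4][CH2:6]1`.

The geometry comes before any energy. At the optimised saddle point the reacting atoms form a ring of five atoms, with the ester carbonyl group s-cis to the reacting C1-C6 double bond, and the carbon-carbon contact appears as C4-C6 measuring 2.11 Å at the transition state. On that distance, the forecast of 2.20 Å for C4-C6 was 0.09 Å too long, which counts as a hit. For the nitrogen end, the same structure has N7-C1 measuring 2.59 Å. The forecast of 2.62 Å for N7-C1 was 0.03 Å too long, which counts as a hit. For scale, the finished ring shows C4-C6 measuring 1.53 Å at the product end of the path and N7-C1 measuring 1.50 Å.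

Distances tell only part of how far the bonding has come, and a second measure helps. A word on definitions: the bond orders are of Wiberg's kind, in the IAO basis and the charges are IAO charges, at B3LYP-D3(BJ)/def2-SVP. By that measure the bond order of C4-C6 at the transition state, 0.42, is larger than that of N7-C1, 0.18. Put as progress, C4-C6 has made 41% of its change in bond order at the transition state, and N7-C1 has made 19% of its change in bond order. Across both contacts, the two forming bonds have made 30% of their change in bond order on average. As to where the saddle point lies on the path, the blind forecast that the transition state would be early holds: the transition state is early.

Electrons also move between the two molecules: partner A has given up 0.18 e of charge at the transition state.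

You asked about the barrier as well. Here is the convention for the energies: what follows is electronic energy at ωB97M-V/def2-TZVP on geometries from B3LYP-D3(BJ)/def2-SVP in the gas phase wherever nothing else is named, with each barrier counted from the complex of the two partners. The path ends in the ring with a reaction energy in electronic energy between the minima at the two ends of the path at ωB97M-V/def2-TZVP//B3LYP-D3(BJ)/def2-SVP in the gas phase that comes to -32.8 kcal/mol. Before the value that you asked about, it is worth seeing what two other functionals make of the same climb. One functional yields a barrier in electronic energy above the complex of the two partners at PBE0-D3(BJ)/def2-TZVP//B3LYP-D3(BJ)/def2-SVP in the gas phase that comes to 9.7 kcal/mol. Another yields a barrier in electronic energy above the complex of the two partners at M06-2X/def2-TZVP//B3LYP-D3(BJ)/def2-SVP in the gas phase that comes to 13.7 kcal/mol. The value to set the attempt against is a barrier in electronic energy above the complex of the two partners at ωB97M-V/def2-TZVP//B3LYP-D3(BJ)/def2-SVP in the gas phase that comes to 13.3 kcal/mol. On the height of the climb, then, the blind forecast of 12.5 kcal/mol for the barrier in electronic energy above the complex of the two partners at ωB97M-V/def2-TZVP//B3LYP-D3(BJ)/def2-SVP in the gas phase was 0.8 kcal/mol too low, which counts as a hit.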